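Isobutene adds to the carbon-hydrogen bond of an imine carbon in a single step: `C[C:6](C)=[CH2:3].[H]/N=[CH:4]/C(C)=C\O>>[H]/N=[C:4](\C(C)=C/O)[C:6](C)(C)[CH3:3]`. How high is the barrier of this step, and what is its reaction energy? For the convention of the answer, the level is B3LYP-D3/TZVP in the gas phase and the energies are given in electronic energy, unless something else is named; a barrier is counted from the separate reactants, each as the data set optimised it on its own. The saddle point and the energies, at B3LYP-D3/TZVP, come from the RGD1 data set, which assigned the saddle point to this reaction with a trained classifier and reports no path followed from it at a DFT level; ours, on the data set's geometries, are the bond orders and charges, at B3LYP-D3(BJ)/def2-SVP.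

Which bonds change? The alkene is `[CH2:3]=[C:6](C)C`, with a methylene end C3 and a carbon C6 that bears two methyl groups. The imine is `[H]/N=[CH:4]/C(C)=C\O`, whose carbon C4 bears the hydrogen H4 and a chain with a methyl group and a hydroxyl group. In the product `[H]/N=[C:4](\C(C)=C/O)[C:6](C)(C)[CH3:3]` there is one molecule. C6-C4 forms and C3-H4 forms, while C4-H4 breaks. The double bond C6-C3 drops to a single bond. The hydrogen goes to the methylene end, and the imine carbon goes to the carbon with the two methyl groups, which has four carbon neighbours in the product.

What kind of transition state is this? The reacting atoms C4, H4, C3 and C6 form a ring of four atoms, so all four bond changes belong to one small ring.

How high should the barrier be, judged from the structures alone? The forecaster reasoned that a thermal process in a ring of four atoms would have no cyclic stabilisation by six electrons, and it reasoned that the orbital phases of the breaking and forming bonds would overlap poorly. The forecaster thought that the two methyl groups on C6 would support positive character there while H4 brought negative character toward C3. It reasoned also that the conjugated chain and the nitrogen lone pair on the imine could spread out whatever character develops on C4. These helps were expected to take only something off the height.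

The calculation gives a barrier in electronic energy at B3LYP-D3/TZVP in the gas phase (above the separate reactants, each as the data set optimised it on its own) that comes to 63.3 kcal/mol. On the height of the barrier: the blind forecast of 53.0 kcal/mol for the barrier in electronic energy at B3LYP-D3/TZVP in the gas phase (above the separate reactants, each as the data set optimised it on its own) lies 10.3 kcal/mol under the calculated value.

Where is the hydrogen at the saddle point? The forecaster pictured a roughly symmetric transfer of H4 between the two carbons, and it expected the cleavage from C4 to be somewhat advanced. The new carbon-carbon bond was expected to be long still.

The geometry from the calculation shows C3-H4 at 1.67 Å and C6-C4 at 1.74 Å and C4-H4 at 1.21 Å at the transition state. On the breaking bond: the forecast of 1.35 Å for C4-H4 is 0.14 Å longer than the calculated value and counts as a hit. On the forming bond to hydrogen: the forecast of 1.45 Å for C3-H4 is 0.22 Å shorter than the calculated value. H4 thus sits closer to C4 than in the roughly symmetric transfer that the forecaster pictured.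

How far has each bond come? To fix the terms, the bond orders are of Wiberg's kind, in the IAO basis and the charges are IAO charges, at B3LYP-D3(BJ)/def2-SVP on the data set's geometries. On the carbon-carbon bond: C6-C4 has made 73% of its change in bond order at the transition state. This bond, expected to be long still, is thus further formed than forecast. On the two bonds to hydrogen: C4-H4 has made 27% of its change in bond order, and C3-H4 has made 23% of its change in bond order. The two forming bonds can be set side by side: the bond order of C3-H4 at the transition state, 0.23, is smaller than that of C6-C4, 0.69. The former double bond appears as C6-C3 with a bond order of 1.16 at the transition state. The spread among these changes is expressed by a synchronicity of 0.61 at the transition state.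

Where does charge stand in the ring? The calculation puts -0.20 e on C3 at the transition state and 0.13 e on H4. The two carbons of the new bond carry 0.09 e on C4 and 0.04 e on C6.

What does the step give back? One pi bond and one carbon-hydrogen bond are exchanged for a carbon-carbon bond and another carbon-hydrogen bond. For this exchange the calculation gives a reaction energy of -17.1 kcal/mol in electronic energy at B3LYP-D3/TZVP in the gas phase (between the molecules of the two sides, each as the data set optimised it on its own). The way back has a reverse barrier in electronic energy at B3LYP-D3/TZVP in the gas phase (above the product as the data set optimised it on its own) that comes to 80.3 kcal/mol.

In short: a barrier of 63.3 kcal/mol in electronic energy at B3LYP-D3/TZVP in the gas phase (above the separate reactants, each as the data set optimised it on its own); a reaction energy of -17.1 kcal/mol in electronic energy at B3LYP-D3/TZVP in the gas phase (between the molecules of the two sides, each as the data set optimised it on its own). A second calculation, at the more reliable ωB97M-V/def2-TZVP//B3LYP-D3(BJ)/def2-SVP and with each molecule at its lowest located minimum, gives this step a forward barrier of 72.6 kcal/mol.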